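Start at the reactant end of the path, before any bond has started to change, with the step as drawn: `N#Cc1cccc([C:9]2=[CH:7][CH:3]=[CH:6]C[CH2:8]2)c1>>N#Cc1cccc([C:9]2=[CH:8]C[CH2:6][CH:3]=[CH:7]2)c1`. The step drawn here, read from left to right, is a [1,5]-sigmatropic hydrogen shift.

Note to self, walk the reactant slowly. It is a six-membered carbocycle with a conjugated diene in it and a cyanophenyl group on one diene end. Four ring carbons make up the diene; the two saturated ring carbons are neighbours. With labels: C9 is the ring carbon that carries the aryl group, and it is double-bonded to C7. C7 has a single bond to C3, and C3 is double-bonded to C6. C6 is bonded to an unlabelled methylene carbon, that methylene is bonded to C8, and C8 closes the ring through its single bond to C9.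

What sits on the reacting atoms: C8 carries two hydrogens, and H8 is one of them. C7, C3 and C6 carry one hydrogen each. C9 carries no hydrogen, only the aryl group. That aryl group is a benzene ring with the cyano group meta to the point of attachment, so the cyano group is on no reacting atom. C8 sits right next to C9, the aryl-bearing carbon. The unlabelled methylene is bonded to both C6 and C8, and neither of its ring bonds is on the list of changes.

Now the changes. H8-C8 breaks. H8-C6 forms. H8 therefore goes from one end of the five-carbon chain C8, C9, C7, C3, C6 to the other end. The bonds of that chain shift in turn. C8-C9 rises to a double bond. C9-C7 drops to a single bond. C7-C3 rises to a double bond. C3-C6 drops to a single bond. Count for later: one bond forms, one breaks, and four change order.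

The product is an isomer of the reactant: again a six-membered carbocycle with a conjugated diene and the same cyanophenyl group. Its diene runs over C8, C9, C7 and C3. C9 was a diene end in the reactant and is an inner diene carbon in the product. C6 is now the saturated carbon with two hydrogens, the former H8 among them, and C8 is now an alkene carbon with one hydrogen.

At B3LYP-D3(BJ)/def2-SVP in the gas phase: electronic energies, counted from the minimum at the reactant end of the path; a bond's progress is the share made of its change in Wiberg bond order between the path's two ends. The barrier comes to 44.6 kcal/mol, the reaction energy to +1.9 kcal/mol. The saddle point has H8-C6 at 1.51 Å (bond order 0.44) and H8-C8 at 1.53 Å (bond order 0.43). At the saddle point the two forming and breaking bonds have come 50% of their way on the mean; its class, 508 steps computed alike, has a median of 49%, with eight of ten from 47% to 51%: this step lies at the upper edge of that span, within a point of its end. Of these steps the half with a reaction energy of -3.4 kcal/mol or under has its saddle points at a median of 49%, the other half at 50%: within a point of each other: in this class the two halves do not part; this step is of the half with the higher reaction energies. Three classes computed alike, in the order of their median reaction energies, each with that median and with the median of how far the bonds have come at its saddle points: 158 steps of the kind a 1,3-dipolar cycloaddition of an azimine to an alkyne: -51.5 kcal/mol, 30%; 209 steps of the kind a four-electron ring opening of a 2H-oxete: -27.6 kcal/mol, 48%; this step's own class, 508 steps: -3.4 kcal/mol, 49%. In this step's class the bonds have come within 2 points of the class's median in eight of ten or more of the steps: so much to allow for on a next step of the class.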